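Which groups sit on or next to the reacting atoms here? Read them off the drawing with me: `O=[N+]([O-])[C@@H]1C[C@@H:9]2[CH:3]=[CH:6][C@H:7]1[C:8](=O)[O:2]2>>O=[C:8]=[O:2].O=[N+]([O-])[C@@H]1C[CH:9]=[CH:3][CH:6]=[CH:7]1`. As drawn, from left to right, this step is a retro-Diels-Alder loss of carbon dioxide from the bicyclic adduct of a 2-pyrone and an alkene. What do you have on the left? You have one molecule, `O=[C:8]1[O:2][C@H:9]2[CH:3]=[CH:6][C@@H:7]1[C@H]([N+](=O)[O-])C2`, with two bridgehead carbons, C7 and C9, each carrying one hydrogen. How many bridges join them? Three, each of two atoms. One is the alkene pair C6 and C3, with C6 on C7 and C3 on C9. One is the ester unit, with the carbonyl carbon C8 on C7 and the ring oxygen O2 on C9. The third holds the carbon with the nitro group, bonded to C7, and a methylene carbon, bonded to C9. And on the right? You have two molecules: carbon dioxide, `O=[C:8]=[O:2]`, and a six-membered carbocycle with the nitro group, `O=[N+]([O-])[C@H]1[CH:7]=[CH:6][CH:3]=[CH:9]C1`. Which bonds are gone? C7-C8 breaks and C9-O2 breaks, and the ester unit leaves as carbon dioxide. Which bonds are new? No bond joins two atoms that were apart on the left. What you get are changes of bond type between atoms already joined. C7-C6 rises to a double bond, and C3-C9 rises to a double bond. C6-C3 drops to a single bond. O2-C8 rises to a double bond. The level is B3LYP-D3(BJ)/def2-SVP in the gas phase, for geometries and harmonic frequencies too; a reaction energy here is the product side's energy less the reactant side's, taken between the separate, relaxed molecules of the two sides; in this class one molecule becomes two; 298.15 K, every species an ideal gas at 1 atm. This step has an electronic reaction energy of -5.4 kcal/mol; in free energy it stands at -20.4 kcal/mol: a correction of -15.0 kcal/mol. By itself the entropy term is -12.7 kcal/mol: each of the two products has translation and rotation of its own, where the one reactant had a single share; the remaining -2.3 kcal/mol of the correction comes from zero-point energy and thermal enthalpy. Over all 8,144 computed steps in which one molecule becomes two, whatever their class, none larger than 24 non-hydrogen atoms, the correction has a median of -15.1 kcal/mol, and four in five lie between -17.1 kcal/mol and -13.3 kcal/mol; without a class to go by, the estimate is the electronic reaction energy less 15.1 kcal/mol, give or take 2.0 kcal/mol. That margin comes from the steps counted, most of which lose a small molecule, and does not hold for every class: many steps that split a molecule take off about 18 kcal/mol. -15.2 kcal/mol is the median correction of 384 counted steps of this one class; four in five of them lie from -15.6 kcal/mol to -14.8 kcal/mol; this step's own correction lies inside that range. The finer rule puts the reaction energy in free energy of a further step of the class at its electronic reaction energy less 15.2 kcal/mol, margin 0.4 kcal/mol (how far that range reaches from its median); it is the correction's spread that the margin measures: how accurate the reaction energy is at this level is another matter. On this step, by the count of molecules alone, -5.4 kcal/mol less 15.1 kcal/mol gives -20.5 kcal/mol, 0.1 kcal/mol from the computed -20.4 kcal/mol: inside the count's margin of 2.0 kcal/mol. The class's rule on this step: -5.4 kcal/mol less 15.2 kcal/mol gives -20.6 kcal/mol, 0.2 kcal/mol from the computed -20.4 kcal/mol, inside the class's margin of 0.4 kcal/mol; on this step the rule by the count of molecules is the closer of the two.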